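`[H]/N=[C:1](/N)[CH2:2]/[C:5](=[N:9]/[H])[NH:8]O`

C1 and C5 sit on either side of the methylene C2, and each carries two nitrogens: on C1 an imine nitrogen and an amino group, on C5 the imine nitrogen N9 and N8, which bears a hydroxyl group. As drawn: `[H]/N=[C:1](/N)[CH2:2]/[C:5](=[N:9]/[H])[NH:8]O>>[NH:9]=[C:5]=[CH2:2].[H]/N=[C:1](/N)[NH:8]O`. Reading one side against the other, N8-C5 breaks, N8-C1 forms and C2-C1 breaks, so the hydroxyl-bearing nitrogen passes from C5 to C1 and the carbon chain comes apart. C2-C5 rises to a double bond. N9, C5 and C2 end up in `[CH2:2]=[C:5]=[NH:9]`, while N8 and C1 end up in `[H]/N=[C:1](/N)[NH:8]O`. At the saddle point N8, C1, C2 and C5 form a ring of four atoms, and C5-N9 lies outside it.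

That saddle point and the minima on both sides were optimised at B3LYP-D3(BJ)/def2-SVP. Every other level here is a single point on those geometries. How high is the barrier at the level of the geometries? How far does the number differ at the other levels, and in which direction?

What follows is electronic energy at B3LYP-D3(BJ)/def2-SVP in the gas phase wherever nothing else is named, with each barrier counted from the minimum at the reactant end of the path. The calculation finds a barrier in electronic energy above the minimum at the reactant end of the path at B3LYP-D3(BJ)/def2-SVP in the gas phase that comes to 76.7 kcal/mol. For the whole step it has a reaction energy in electronic energy between the minima at the two ends of the path at B3LYP-D3(BJ)/def2-SVP in the gas phase that comes to 30.1 kcal/mol.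

Now the single points. The first yields a barrier in electronic energy above the minimum at the reactant end of the path at B3LYP/def2-SVP//B3LYP-D3(BJ)/def2-SVP in the gas phase that comes to 78.6 kcal/mol. The whole step stands at a reaction energy in electronic energy between the minima at the two ends of the path at B3LYP/def2-SVP//B3LYP-D3(BJ)/def2-SVP in the gas phase that comes to 29.2 kcal/mol. In electronic energy in the gas phase, the change from B3LYP-D3(BJ)/def2-SVP to B3LYP/def2-SVP//B3LYP-D3(BJ)/def2-SVP raises the barrier, counted from the minimum at the reactant end of the path, by 1.9 kcal/mol.

Two single points remain. The next brings a barrier in electronic energy above the minimum at the reactant end of the path at M06-2X/def2-TZVP//B3LYP-D3(BJ)/def2-SVP in the gas phase that comes to 77.8 kcal/mol. The whole step comes out with a reaction energy in electronic energy between the minima at the two ends of the path at M06-2X/def2-TZVP//B3LYP-D3(BJ)/def2-SVP in the gas phase that comes to 28.7 kcal/mol. In electronic energy in the gas phase, the change from B3LYP-D3(BJ)/def2-SVP to M06-2X/def2-TZVP//B3LYP-D3(BJ)/def2-SVP raises the barrier, counted from the minimum at the reactant end of the path, by 1.1 kcal/mol.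

The remaining one brings a barrier in electronic energy above the minimum at the reactant end of the path at ωB97M-V/def2-TZVP//B3LYP-D3(BJ)/def2-SVP in the gas phase that comes to 78.6 kcal/mol. For the whole step there is a reaction energy in electronic energy between the minima at the two ends of the path at ωB97M-V/def2-TZVP//B3LYP-D3(BJ)/def2-SVP in the gas phase that comes to 30.1 kcal/mol. In electronic energy in the gas phase, the change from B3LYP-D3(BJ)/def2-SVP to ωB97M-V/def2-TZVP//B3LYP-D3(BJ)/def2-SVP raises the barrier, counted from the minimum at the reactant end of the path, by 1.9 kcal/mol.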